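How far along its path does the saddle point of the step `C/[N+:7]([CH2-:4])=[CH:6]\C#N.FC(F)(F)[C:9]#[CH:8]>>C[N:7]1[CH2:4][CH:8]=[C:9](C(F)(F)F)[C@@H:6]1C#N` lie, and where does that place it among the steps of its class?

C6-C9 and C4-C8 have to be made: these are the two new bonds, and no bond breaks as drawn. In the same step C9-C8 goes from the triple bond of the alkyne to a double bond in the product. As drawn, from left to right, this step is a 1,3-dipolar cycloaddition of an azomethine ylide to an alkyne.

The azomethine ylide is `[CH2-:4]/[N+:7](C)=[CH:6]/C#N`. Its nitrogen, N7, carries the formal positive charge and a methyl group, and it is joined to both of the reacting carbons of this molecule. C4 is a methylene end with two hydrogens and the formal negative charge. C6 carries the drawn double bond to the nitrogen, one hydrogen and a cyano group. The two carbon ends of the ylide therefore differ: one bears hydrogens alone, the other bears the cyano group.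

The alkyne is `[CH:8]#[C:9]C(F)(F)F`. C9 bears a trifluoromethyl group, and C8 is the terminal carbon with its single hydrogen. The two alkyne carbons differ as well, and the drawn product shows how the four reacting carbons pair up. C6, with the cyano group, is joined to C9, with the trifluoromethyl group. C4, the methylene end, is joined to C8, the carbon with the hydrogen.

The two reactants combine into one product, `C[N:7]1[CH2:4][CH:8]=[C:9](C(F)(F)F)[C@@H:6]1C#N`, and no atom is lost. This product is a five-membered ring of one nitrogen and four carbons, with one carbon-carbon double bond in it. N7 keeps its methyl group, has three single bonds and is neutral as drawn. C4 keeps its two hydrogens and stands between N7 and C8. C9-C8 is the double bond of the ring, and C8 keeps its hydrogen. C6 keeps its hydrogen and its cyano group, stands between N7 and C9, and is drawn as a defined stereocentre. The cyano group and the trifluoromethyl group thus stand on adjacent ring carbons, and the methyl, cyano and trifluoromethyl groups all lie outside the ring as substituents.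

At B3LYP-D3(BJ)/def2-SVP in the gas phase: electronic energies, counted from the complex of the two partners; a bond's progress is the share made of its change in Wiberg bond order between the path's two ends. The step has a barrier of 1.7 kcal/mol and a reaction energy of -73.6 kcal/mol. At the saddle point C6-C9 measures 2.55 Å (bond order 0.16) and C4-C8 measures 2.49 Å (bond order 0.19). 15%: so far, on the mean, the two forming bonds have come at the saddle point; over 123 steps of the class, computed alike, the median is 21%, and the middle eight tenths run from 15% to 23%: this step lies at the lower edge of that span, within a point of its end. These steps split at their median reaction energy, -67.2 kcal/mol: the more downhill half has its saddle points at a median of 19%, the other half at 22%: in this class the bonds have come less far at the saddle points of the more downhill steps; this step is of the more downhill half. Taken class by class, 87 classes computed alike: the classes' saddle points lie at a median of 27% in the third with the most downhill median reaction energies (-107.9 kcal/mol to -31.5 kcal/mol), 39% in the middle third, 51% in the third at the uphill end (-9.5 kcal/mol to +39.7 kcal/mol); this step's class, at -67.2 kcal/mol, belongs to the first third; for related steps textbooks know this direction, the more downhill the earlier the saddle point, as the Hammond postulate. On a next step of this step's class allow for 6 points to either side of the class's median: eight of ten or more of its steps lie within that; less far the more downhill that next step is.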